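`C[O:8][C:2](C)(N)[CH2:7][NH:6]C`

Which of the bonds C2-O8, C7-N6, C2-N6 and C7-O8 have to be made and which broken in `C[O:8][C:2](C)(N)[CH2:7][NH:6]C>>C[O:8][CH2:7][C:2](C)(N)[NH:6]C`? In this step, as in every member of its class, a carbon-nitrogen bond forms, a carbon-oxygen bond forms, a carbon-nitrogen bond breaks and a carbon-oxygen bond breaks; the members are steps that start from one molecule, all from two public data sets and recomputed here. The sorting looks at the changing bonds and at which of them share an atom, at nothing beyond in the molecule; the members hold up to 9 non-hydrogen atoms.

What does the reactant `C[NH:6][CH2:7][C:2](C)(N)[O:8]C` look like at the reacting atoms? It is an open chain. C2 carries no hydrogen: its four neighbours are a methyl group, an amino group, the oxygen O8 and the methylene carbon C7. O8 bears a methyl group of its own, which gives a methoxy group on C2. C7 links C2 to N6, and N6 is a secondary amine nitrogen with one methyl group and one hydrogen.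

What has to happen at those four atoms? C2-O8 breaks, and C2 is left without its methoxy oxygen. C7-N6 breaks, and C7 is left without its nitrogen. C2-N6 forms in the same step, and C7-O8 forms with it.

Which atoms make up the ring of the saddle point? C2, N6, C7 and O8 form a ring of four atoms at the saddle point.

What is new in the product `C[NH:6][C:2](C)(N)[CH2:7][O:8]C`? C7 now bears the methoxy oxygen O8, and C2 bears two nitrogens, its amino nitrogen and N6.

One level throughout, B3LYP-D3(BJ)/def2-SVP, gas phase, geometries and harmonic frequencies included; in this class one molecule passes through the saddle point; each barrier is taken from the minimum at the reactant end of the path. To the electronic barrier is added the change in zero-point energy, the energy that a molecule's vibrations keep even at absolute zero. -4.1 kcal/mol: that is the correction of this step, whose barrier is 74.4 kcal/mol in electronic energy and 70.3 kcal/mol with zero-point energy. 104 steps counted for the class: a median correction of -4.0 kcal/mol, four in five between -4.6 kcal/mol and -2.8 kcal/mol; this step's correction lies inside that range. On a further step of the class take 4.0 kcal/mol off the electronic barrier and keep a margin of 1.2 kcal/mol: that held in at least four of five counted steps. Checked on this step itself: 70.4 kcal/mol from the rule, 70.3 kcal/mol from the calculation, a distance of 0.1 kcal/mol, inside the margin.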